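Read as drawn, this case turns on a carbon that carries two different carbon groups and an oxygen. The reactant is `CC(C)(C)OC[C:1](C)=[O+:5][BH3-:7]`, and the product is `CC(C)(C)OC[C@H:1](C)[O:5][BH2:7]`. In the reactant, C1 bears a methyl group and a methylene group, and it is joined by a double bond to O5. The methylene group next to C1 carries an ether oxygen, and that oxygen carries a tert-butyl group, so the tert-butoxy group stands one carbon away from C1. O5 is the carbonyl oxygen. It bears a formal positive charge and is bonded to B7, which bears a formal negative charge and holds three hydrogen atoms, H7 among them. No further heteroatom is attached to C1 or to B7. The step drawn here, read from left to right, is a hydride shift from boron to carbon in the Lewis adduct of a borane and a carbonyl compound.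

Between the two structures, H7 moves from B7 to C1. The H7-C1 bond forms and the B7-H7 bond breaks, so one bond is made and one is lost, both at the same hydrogen atom. C1-O5 drops to a single bond. B7-O5 is drawn as a single bond on both sides. The formal charges on O5 and B7 are absent from the product, which is drawn as a neutral molecule. C1 ends with four different substituents: the former H7, O5, the methyl group and the tert-butoxymethyl group, and the product is drawn with a defined configuration at this centre. B7 keeps two hydrogen atoms, and O5 links it to C1. The methyl group, the methylene group and the tert-butyl ether stay intact, and none of their bonds stands among those that change. C1 and B7 are both bonded to O5 in the reactant, so H7 passes from one neighbour of O5 to the other, and the chain of B7, O5 and C1 stays unbroken through the step.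

Counted from the minimum at the reactant end of the path, the energies are electronic, at B3LYP-D3(BJ)/def2-SVP in the gas phase; how far a bond has come is measured by the share made of its change in Wiberg bond order from end to end of the path. 15.3 kcal/mol up to the saddle point, -33.9 kcal/mol from end to end of the path. The saddle point has H7-C1 at 2.13 Å (bond order 0.04) and B7-H7 at 1.24 Å (bond order 0.90). There the two forming and breaking bonds have come 4% of their way on the mean; in its class, 85 steps computed alike, the median is 10% and eight of ten lie between 4% and 14%: this step lies at the lower edge of that span, within a point of its end. These steps split at their median reaction energy, -37.5 kcal/mol: the more downhill half has its saddle points at a median of 12%, the other half at 10%: 2 points apart, the more downhill half the further along, but step by step the tie is weak (a correlation of -0.16 between reaction energy and progress; short of -0.50): in this class the two halves do not part clearly; this step is of the less downhill half. Three classes, computed alike and ordered by their median reaction energies, each with that median and, behind it, the median of how far the bonds have come at its saddle points: this step's own class, 85 steps: -37.5 kcal/mol, 10%; 210 steps of the kind an electrocyclic ring opening of a cyclobutene: -9.5 kcal/mol, 45%; 61 steps of the kind a Chugaev elimination: +3.3 kcal/mol, 45%. Eight of ten or more of the steps of this step's class keep within 6 points of its median; allow for as much on a next step of the class.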